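`C[N:9](C)Cc1cc(F)cc(F)c1.[CH3:6][Br:3]`

Read the drawing with me, starting at the nitrogen. N9 carries two methyl groups and a benzyl group, and the ring of that benzyl group bears two fluorine atoms, each meta to the benzylic carbon. Its partner is the smallest piece you could draw: C6 is a methyl carbon with three hydrogens, bonded to Br3. Here is the step: `C[N:9](C)Cc1cc(F)cc(F)c1.[CH3:6][Br:3]>>C[N+:9](C)(Cc1cc(F)cc(F)c1)[CH3:6].[Br-:3]`. As drawn, from left to right, this step is a Menshutkin reaction (an amine with an alkyl halide). What has to change? The N9-C6 bond forms and the C6-Br3 bond breaks. Two neutral molecules go in, and a cation with a positive charge on N9 comes out beside a bromide anion.

What should you expect from the drawing alone? The forecaster reasoned that the two methyl groups leave N9 a fairly strong nucleophile. It thought that C6 would offer minimal resistance and that bromide would be a good leaving group. The forecaster expected the difluorobenzyl group to deactivate N9 weakly and to raise the barrier somewhat. A moderate barrier would then be typical of methyl transfer to a tertiary amine. For the energy of the whole step, the forecaster judged that the polar medium would stabilise the ions. A well-solvated quaternary ammonium salt should give a moderately negative reaction energy.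

Now, what does "the barrier" mean? You need a convention before you can quote a height. Barriers are counted from the separated molecules; unless something else is named they are given in electronic energy, in a conductor-like polarizable continuum model of acetonitrile, at ωB97M-V/def2-TZVP//B3LYP-D3(BJ)/ma-def2-SVP (with p functions on hydrogen); the geometries were optimised in that medium too. On that footing the calculation gives a 10.7 kcal/mol barrier in electronic energy above the separated molecules at ωB97M-V/def2-TZVP//B3LYP-D3(BJ)/ma-def2-SVP (with p functions on hydrogen) in a conductor-like polarizable continuum model of acetonitrile. The blind forecast of 21.0 kcal/mol for the barrier in electronic energy above the separated molecules at ωB97M-V/def2-TZVP//B3LYP-D3(BJ)/ma-def2-SVP (with p functions on hydrogen) in a conductor-like polarizable continuum model of acetonitrile came out 10.3 kcal/mol too high.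

Where does the count begin? So far it began at the separated molecules, but you can start elsewhere. The two partners can also sit together in a complex at the reactant end of the path. From that start, the same saddle point stands as an 11.3 kcal/mol barrier in electronic energy above the complex of the two partners at ωB97M-V/def2-TZVP//B3LYP-D3(BJ)/ma-def2-SVP (with p functions on hydrogen) in a conductor-like polarizable continuum model of acetonitrile.

What happens if you keep the structures and change the method? With the saddle point and the minima on both sides kept as optimised at B3LYP-D3(BJ)/ma-def2-SVP (with p functions on hydrogen), the barrier in electronic energy above the separated molecules in a conductor-like polarizable continuum model of acetonitrile comes to 4.4 kcal/mol at B3LYP-D3(BJ)/ma-def2-SVP (with p functions on hydrogen), 5.7 kcal/mol at B3LYP-D3(BJ)/def2-TZVP, 9.7 kcal/mol at M06-2X/def2-TZVP and 10.7 kcal/mol at ωB97M-V/def2-TZVP.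

And the medium, how much does it count for? Going from the gas phase to a conductor-like polarizable continuum model of acetonitrile at B3LYP-D3(BJ)/ma-def2-SVP (with p functions on hydrogen), both on the geometries optimised in a conductor-like polarizable continuum model of acetonitrile, in electronic energy, lowers the barrier, counted from the separated molecules, by 8.6 kcal/mol. Take a different continuum, and going from the gas phase to a conductor-like polarizable continuum model of dichloromethane at B3LYP-D3(BJ)/ma-def2-SVP (with p functions on hydrogen), both on the geometries optimised in a conductor-like polarizable continuum model of acetonitrile, in electronic energy, lowers the barrier, counted from the separated molecules, by 7.6 kcal/mol. Take one more, and going from the gas phase to a conductor-like polarizable continuum model of water at B3LYP-D3(BJ)/ma-def2-SVP (with p functions on hydrogen), both on the geometries optimised in a conductor-like polarizable continuum model of acetonitrile, in electronic energy, lowers the barrier, counted from the separated molecules, by 8.8 kcal/mol.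

Where does the step lead? The path ends with a reaction energy of -25.9 kcal/mol in electronic energy between the minima at the two ends of the path at ωB97M-V/def2-TZVP//B3LYP-D3(BJ)/ma-def2-SVP (with p functions on hydrogen) in a conductor-like polarizable continuum model of acetonitrile. The geometry's own method gives a reaction energy of -27.9 kcal/mol in electronic energy between the minima at the two ends of the path at B3LYP-D3(BJ)/ma-def2-SVP (with p functions on hydrogen) in a conductor-like polarizable continuum model of acetonitrile. The calculation also shows a reaction energy of -23.1 kcal/mol in electronic energy between the separate, relaxed molecules of the two sides at ωB97M-V/def2-TZVP//B3LYP-D3(BJ)/ma-def2-SVP (with p functions on hydrogen) in a conductor-like polarizable continuum model of acetonitrile. The blind forecast of -12.0 kcal/mol for the reaction energy in electronic energy between the separate, relaxed molecules of the two sides at ωB97M-V/def2-TZVP//B3LYP-D3(BJ)/ma-def2-SVP (with p functions on hydrogen) in a conductor-like polarizable continuum model of acetonitrile came out 11.1 kcal/mol too high.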